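`CC/[CH:2]=[N+:8](/C)[O-:1].C[C:5]#[C:7]C(F)(F)F>>CC[C@@H:2]1[N:8](C)[O:1][C:7](C(F)(F)F)=[C:5]1C`

`CC/[CH:2]=[N+:8](/C)[O-:1].CS[C:7]#[C:5]C>>CC[C@H:2]1[N:8](C)[O:1][C:7](SC)=[C:5]1C`

As drawn, from left to right, either reaction is a 1,3-dipolar cycloaddition of a nitrone to an alkyne.

The single change between the two structures is the group on C7 of the alkyne: the trifluoromethyl member carries a trifluoromethyl group there, attached through carbon, and the methylthio member carries a methylthio group, attached through sulfur. Everything else is common to both members. In the nitrone, C2 bears an ethyl group and one hydrogen and is double-bonded to N8; N8 bears a methyl group and a formal positive charge; O1, bonded to N8, bears a formal negative charge. The alkyne has its triple bond between C5 and C7, and C5 bears a methyl group. Two new bonds form, C2-C5 and O1-C7, and no bond breaks outright. C2-N8 drops to a single bond, and the triple bond C5-C7 becomes a double bond. The varied group sits directly on a reacting atom: C7 is the alkyne carbon that takes the new bond to O1. Each product is a neutral five-membered ring of C2, N8, O1, C7 and C5, with the ethyl group on C2, methyl groups on N8 and C5, and the varied group on C7.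

The zero of both barriers is the separated molecules; gaps of 1.0 kcal/mol or less are left uncalled; the geometries come from the gas phase for both media; the numbers compared are electronic energies at B3LYP-D3(BJ)/def2-SVP. For the trifluoromethyl member the barrier in the gas phase is 8.3 kcal/mol, for the methylthio member it is 8.8 kcal/mol; the gap, 0.5 kcal/mol, is too close to call. In a conductor-like polarizable continuum model of toluene one finds a barrier of 9.5 kcal/mol for the trifluoromethyl member and of 10.8 kcal/mol for the methylthio member; between the two lies a gap of 1.3 kcal/mol, the trifluoromethyl member being the lower. From the gas phase to the conductor-like model of toluene the trifluoromethyl member's barrier moves by +1.2 kcal/mol and the methylthio member's by +2.0 kcal/mol; the methylthio member's barrier less the trifluoromethyl member's makes a gap of +0.5 kcal/mol before the change and of +1.3 kcal/mol after, a move of 0.8 kcal/mol. Over 438 counted pairs, made of 420 reactions of this class, a barrier's move has a median size of 2.2 kcal/mol, a gap's move one of 0.2 kcal/mol, and eight of ten gaps move by no more than 0.5 kcal/mol; the order that is called in the gas phase, in 285 pairs, stands in the conductor-like model of toluene in 262, is turned round in none and is too close to call in 23; this pair is among those counted. With a further pair of the class in view, the gap in the gas phase stands for the gap in the conductor-like model of toluene, give or take 0.5 kcal/mol in eight cases of ten; the barriers themselves move at least twice as far: 2.2 kcal/mol in the median against 0.2 kcal/mol; these numbers are on the change of medium alone, not on how true the continuum model is. Here the gap moves by 0.8 kcal/mol, which is beyond the allowance of 0.5 kcal/mol; and an order that cannot be called in the gas phase is called in the conductor-like model of toluene: the lower barrier is the trifluoromethyl member's.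

How often such an estimate holds was counted on some computed cases of the class; for further cases it may hold less often.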